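`COC(=O)[C:9]1=[CH:4][CH:2]=[CH:5][CH2:3][S:6]1`

What does exchanging the methoxycarbonyl group on C9 for a 1,3-dioxolan-2-yl group do to the barrier of this ring opening, and what does each transition state show?

In `COC(=O)[C:9]1=[CH:4][CH:2]=[CH:5][CH2:3][S:6]1` a methoxycarbonyl group sits on C9, and in `C1COC([C:9]2=[CH:4][CH:2]=[CH:5][CH2:3][S:6]2)O1` a 1,3-dioxolan-2-yl group sits on the same atom. Each reactant is a six-membered ring with one sulfur atom. C9 is bonded to S6, and S6 is bonded to the saturated ring carbon C3. The opening is drawn as `COC(=O)[C:9]1=[CH:4][CH:2]=[CH:5][CH2:3][S:6]1>>COC(=O)[C:9](/[CH:4]=[CH:2]\[CH:5]=[CH2:3])=[S:6]` for the one member and as `C1COC([C:9]2=[CH:4][CH:2]=[CH:5][CH2:3][S:6]2)O1>>C1COC([C:9](=[S:6])/[CH:4]=[CH:2]\[CH:5]=[CH2:3])O1` for the other. S6-C3 breaks. S6-C9 rises to a double bond, and C4-C9 drops to a single bond. Along the rest of the chain, C2-C4 rises to a double bond, C5-C2 drops to a single bond and C3-C5 rises to a double bond, leaving C3 as a methylene end. The varied group stands on an atom whose own bonds change, next to S6 and two bonds away from C3.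

The forecaster reasoned that the 1,3-dioxolan-2-yl group would have no pi system to offer and would act as a spectator. The ester group should conjugate with the C4-C9 double bond already in the reactant. The forecaster argued that the polarized cyclic transition state would gain more from that carbonyl group than the reactant would. The forecaster concluded that the methoxycarbonyl member would have the lower barrier. The forecaster assumed that part of the conjugative gain would already be spent in the reactant, and that this would trim the gap.

What follows is electronic energy at ωB97M-V/def2-TZVP on geometries from B3LYP-D3(BJ)/def2-SVP in the gas phase, with each barrier counted from the reactant at its lowest located minimum, wherever nothing else is named. The blind forecast that the methoxycarbonyl member would have the lower barrier does not hold: the barrier in electronic energy above the reactant at its lowest located minimum at ωB97M-V/def2-TZVP//B3LYP-D3(BJ)/def2-SVP in the gas phase for the methoxycarbonyl member, 35.8 kcal/mol, is higher than that for the 1,3-dioxolan-2-yl member, 34.6 kcal/mol. The blind forecast of 2.0 kcal/mol for the gap by which the methoxycarbonyl member would lie below the other, both barriers taken in electronic energy above the reactant at its lowest located minimum at ωB97M-V/def2-TZVP//B3LYP-D3(BJ)/def2-SVP in the gas phase, came out 3.2 kcal/mol too large. For the exchange of the group on C9, the barrier in electronic energy above the reactant at its lowest located minimum at ωB97M-V/def2-TZVP//B3LYP-D3(BJ)/def2-SVP in the gas phase of the 1,3-dioxolan-2-yl member lies 1.2 kcal/mol below that of the methoxycarbonyl member.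

Now each transition state. By bond order is meant the Wiberg bond order in the IAO basis, by charge the IAO charge, at B3LYP-D3(BJ)/def2-SVP. The transition state is late in both members. S6 is bonded to C9 and is one end of S6-C3. Turning to that atom, the charge on S6 at the transition state of the methoxycarbonyl member, -0.01 e, is more positive than that at the transition state of the 1,3-dioxolan-2-yl member, -0.04 e. C3 is the other end of S6-C3. At this end, the charge on C3 at the transition state of the methoxycarbonyl member, -0.21 e, and that at the transition state of the 1,3-dioxolan-2-yl member, -0.21 e, are about the same.

The step ends in the open chain, `C=C/C=C\C(=S)C(=O)OC` in the one member and `C=C/C=C\C(=S)C1OCCO1` in the other, and here the reaction energy in electronic energy between the reactant and the product, each at its lowest located minimum at ωB97M-V/def2-TZVP//B3LYP-D3(BJ)/def2-SVP in the gas phase for the methoxycarbonyl member, 25.3 kcal/mol, is higher than that for the 1,3-dioxolan-2-yl member, 22.0 kcal/mol. Back at the barriers, the barrier in electronic energy above the reactant at its lowest located minimum at B3LYP-D3(BJ)/def2-SVP in the gas phase for the methoxycarbonyl member, 28.5 kcal/mol, is higher than that for the 1,3-dioxolan-2-yl member, 26.8 kcal/mol.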